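In `C[O:6][C:7][CH2:5]F>>C[O:6]/[CH:7]=[CH:5]\F` the bond to be made is H5-C7 and the bond to be broken is H5-C5. As drawn, from left to right, this step is a 1,2-shift of hydrogen in a singlet carbene. The reactant `C[O:6][C:7][CH2:5]F` is a carbene centred on C7, a carbon with two bonded neighbours and no hydrogen. One neighbour is the methoxy oxygen O6; the other is C5, a carbon that bears fluorine, H5 and one further hydrogen. The product `C[O:6]/[CH:7]=[CH:5]\F` is an enol ether, an alkene with a methoxy group on one end of the double bond and fluorine on the other. In it, C7 carries O6 and the former H5, and C5 carries fluorine and one hydrogen. H5 passes from C5 to C7, and C5-C7, a single bond in the reactant, rises to a double bond. As drawn, O6 and the fluorine stand cis across that double bond. By reaction energy is meant the difference between the reactant and the product, each at its lowest located minimum; the energies are electronic, in the gas phase; both levels are run on one set of geometries, from B3LYP-D3(BJ)/def2-SVP. For this step the calculation gives a reaction energy of -45.3 kcal/mol at M06-2X/def2-TZVP and of -42.9 kcal/mol at ωB97M-V/def2-TZVP, a shift of +2.4 kcal/mol. Over 117 counted steps of this class, the median shift is +2.5 kcal/mol and eight of ten fall between +1.8 kcal/mol and +3.1 kcal/mol; this step, one of those counted, lies inside that span. For a further step in this class, its reaction energy at M06-2X/def2-TZVP plus 2.5 kcal/mol stands for the one at ωB97M-V/def2-TZVP; 0.7 kcal/mol is the margin, as far as that span reaches from the median; such a margin covers the move from one level to the other and says nothing of the error left at the second. Worked on this step, -45.3 kcal/mol plus 2.5 kcal/mol makes -42.8 kcal/mol; the calculation at ωB97M-V/def2-TZVP has -42.9 kcal/mol, a gap of 0.1 kcal/mol, inside the margin.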